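Notes for later. Reactant end of the path, every bond still as drawn on the left of the arrow: `CC(=O)c1ccc([C:1]([CH2:6][B:9](C)C)=[O:5])cc1>>CC(=O)c1ccc([C:1](=[CH2:6])[O:5][B:9](C)C)cc1`. The step drawn here, read from left to right, is a 1,3-shift of boron from carbon to oxygen in an alpha-boryl ketone.

Left side, atom by atom. This is one neutral molecule, and the whole step runs inside it, with a single species on each side of the arrow. A six-membered benzene ring carries two carbonyl groups para to each other. One of them is an acetyl group, which has no labels on it and reads the same on both sides. The other is the reacting one: its carbon is C1 and its oxygen is O5. C1 has three neighbours as drawn: the ring carbon, O5 through a double bond, and the methylene carbon C6. C6 in turn bears two hydrogens and the boron atom B9. B9 bears two methyl groups besides C6, so three carbons surround it. O5 has C1 as its one neighbour here, and B9 and O5 are drawn as separate, unbonded atoms.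

Right side, same atoms. The product is a boron enolate. C1 keeps the ring and now carries a double bond to C6, which has become a methylene end with its two hydrogens. O5 sits between C1 and B9, singly bonded to each. B9 has O5 and its two methyl groups as neighbours.

Bond list, to keep it straight. B9-O5 forms. B9-C6 breaks. C6-C1 rises to a double bond. C1-O5 drops to a single bond. That makes one bond formed, one broken and two changing order, all among the four atoms C1, O5, C6 and B9, which are linked in a chain in the reactant.

What sits on those four atoms, as drawn: the para-acetylphenyl group on C1, two hydrogens on C6, two methyl groups on B9, and nothing further on O5. The hydrogens stay on C6, the methyl groups stay on B9, and the ring and the acetyl group stay as they are on both sides of the arrow.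

How far a bond has come means the share that it has made of its change in Wiberg bond order between the path's two ends; energies are electronic, at B3LYP-D3(BJ)/def2-SVP, in the gas phase, counted from the minimum at the reactant end of the path. The step has a barrier of 8.2 kcal/mol and a reaction energy of -18.8 kcal/mol. The saddle point has B9-O5 at 1.57 Å (bond order 0.72) and B9-C6 at 1.89 Å (bond order 0.55). The 32 steps of its class, computed alike, have a median of 52% for how far the two forming and breaking bonds have come at the saddle point, and eight of ten lie between 50% and 54%; here it is 51% on the mean: this step lies at the lower edge of that span, within a point of its end. Cut in two at their median reaction energy, -14.0 kcal/mol, these steps stand so: the more downhill half has its saddle points at a median of 51%, the other half at 52%: within a point of each other: in this class the two halves do not part; this step is of the more downhill half. Three classes, computed alike and ordered by their median reaction energies, each with that median and, behind it, the median of how far the bonds have come at its saddle points: a 1,3-dipolar cycloaddition of an azide to an alkyne, 153 steps: -66.5 kcal/mol, 22%; this step's class, 32 steps: -14.0 kcal/mol, 52%; a cheletropic loss of carbon monoxide from a cyclic ketone to a diene, 382 steps: +28.9 kcal/mol, 58%. Eight of ten or more of the steps of this step's class keep within 2 points of its median; allow for as much on a next step of the class.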